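`COC(=O)[C:2]1=[C:10](C(F)(F)F)[N:6](C)[C:8](=[O:4])[C:1]1=O>>COC(=O)[C:2](/[C:10](C(F)(F)F)=[N:6]/C)=[C:1]=O.[C-:8]#[O+:4]`

`CC[C:10]1=[C:2](C(=O)OC)[C:1](=[O:5])[C:8](=[O:4])[N:6]1C>>CC/[C:10]([C:2](C(=O)OC)=[C:1]=[O:5])=[N:6]\C.[C-:8]#[O+:4]`

One class holds both reactions shown: taken from left to right as drawn, either one is a loss of carbon monoxide from a pyrrole-2,3-dione to an imidoylketene.

One group separates the two structures: the trifluoromethyl member carries a trifluoromethyl group on C10, and the ethyl member carries an ethyl group there. The left-hand side of each reaction is a single molecule with a five-membered ring of C1, C2, C10, N6 and C8. N6 bears a methyl group, C2 bears the ester group, and C1 and C8 are neighbouring carbonyl carbons, with O4 on C8. The right-hand side of each reaction is two molecules: the open-chain imidoylketene and carbon monoxide, which is made up of C8 and O4. Two bonds break, N6-C8 and C8-C1, and the ring is gone. N6-C10 rises to a double bond. C1-C2 rises to a double bond, which gives the ketene unit. C2-C10 drops to a single bond. C8-O4 rises to a triple bond. In both members the changed group sits directly on C10, on the left-hand side and on the right-hand side. C10 is itself an atom whose bonds change, through N6-C10 and C2-C10. It is also next to N6, the atom that loses its bond to C8.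

Reactants and products keep the structures optimised at B3LYP-D3(BJ)/def2-SVP, at whichever level their energy is computed; what is compared throughout is the electronic reaction energy in the gas phase; lower means further towards the negative; at 1.0 kcal/mol or less apart, two reaction energies are too close to call; both reaction energies are defined alike: the difference between the separate, relaxed molecules of the two sides, with the left-hand side subtracted.

The trifluoromethyl member's reaction energy at M06-2X/def2-TZVP amounts to 23.8 kcal/mol, the ethyl member's to 31.8 kcal/mol: a difference of 8.0 kcal/mol, and the trifluoromethyl member lies lower.

For the reaction energy at ωB97M-V/def2-TZVP the calculation returns 24.4 kcal/mol for the trifluoromethyl member and 31.8 kcal/mol for the ethyl member: a difference of 7.4 kcal/mol, and the trifluoromethyl member lies lower.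

On paper, the ethyl member's reaction forwards and the trifluoromethyl member's backwards add up to an exchange, whose energy is the ethyl member's reaction energy less the trifluoromethyl member's.

The step from M06-2X/def2-TZVP to ωB97M-V/def2-TZVP changes the reaction energy of the trifluoromethyl member by +0.6 kcal/mol and that of the ethyl member by 0.0 kcal/mol: the difference goes from +8.0 kcal/mol to +7.4 kcal/mol, a change of 0.6 kcal/mol.

From 158 reactions of this class 252 pairs were formed and counted: the median shift of a reaction energy is 0.3 kcal/mol in size, the median change of a difference 0.3 kcal/mol; eight in ten differences change by 0.6 kcal/mol or less; ranking is possible at M06-2X/def2-TZVP for 190 pairs: at ωB97M-V/def2-TZVP the ranking comes out the same in 181, opposite in none, too close to call in 9; this pair is one of the pairs counted for the class.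

Looking ahead to the next pair of this class, the difference at M06-2X/def2-TZVP is kept as the estimate at ωB97M-V/def2-TZVP, with 0.6 kcal/mol either way covering eight cases out of ten; in 181 of the 190 ranked pairs the lower member stays the same; single reaction energies are shifted no more than differences in this class: 0.3 kcal/mol against 0.3 kcal/mol in the median; whether either level is right in itself, these counts do not say.

In this pair the difference changes by 0.6 kcal/mol, within the rule's 0.6 kcal/mol; the trifluoromethyl member stays the lower member, at M06-2X/def2-TZVP and at ωB97M-V/def2-TZVP.

How often such an estimate holds was counted on some computed cases of the class; for further cases it may hold less often.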